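How far along its path does the saddle point of this step lie, and does the step go with the others of its class?

Let us start with what the drawing shows at the reacting atoms: `C/[N+:1]([CH2-:2])=[CH:4]\C#N.COC[C:8]#[CH:7]>>COC[C:8]1=[CH:7][C@@H:4](C#N)[N:1](C)[CH2:2]1`. Two molecules stand on the left. One has N1 at its centre, with a formal positive charge and three neighbours: a methyl group, the methylene end C2, and C4, to which it is drawn with a double bond. C2 carries the formal negative charge and two hydrogens. C4 bears one hydrogen and the cyano group. The other molecule has a triple bond at its end: C7 bears one hydrogen, and C8 bears a methoxymethyl group, whose oxygen stands one carbon away from C8.

As drawn, from left to right, this step is a 1,3-dipolar cycloaddition of an azomethine ylide to an alkyne.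

Now take the atoms in pairs, as you can with a pencil. The ends of the ylide are C2 and C4, with N1 between them. The two reacting atoms of the alkyne are C7 and C8. Reading the labels on the right, you find C4 joined to C7, and C4-C7 is a new bond. You also find C2 joined to C8, and C2-C8 is a new bond. Both new bonds join carbon to carbon. C7-C8, a triple bond on the left, is drawn as a double bond on the right.

Look at what stands where in the product. The cyano group on C4 now sits next to the hydrogen-bearing C7, and the methoxymethyl group on C8 sits next to the methylene carbon C2. N1 still carries its methyl group, and it is drawn neutral, with three single bonds. C4 keeps its hydrogen and its cyano group, and it is drawn with a defined configuration.

The product holds a five-membered ring with one nitrogen in it. Going round that ring from N1, you pass C2, C8, C7 and C4, and then you are back at N1.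

Every pair of atoms bonded on the left is still bonded on the right, and no bond is lost outright. That leaves the question of where the saddle point stands on the path for C4-C7 and C2-C8.

How far a bond has come means the share that it has made of its change in Wiberg bond order between the path's two ends; energies are electronic, at B3LYP-D3(BJ)/def2-SVP, in the gas phase, counted from the complex of the two partners. The step has a barrier of 4.9 kcal/mol and a reaction energy of -68.6 kcal/mol. At the saddle point C4-C7 measures 2.45 Å (bond order 0.22) and C2-C8 measures 2.40 Å (bond order 0.23). The 123 steps of its class, computed alike, have a median of 21% for how far the two forming bonds have come at the saddle point, and eight of ten lie between 15% and 23%; here it is 22% on the mean: this step lies at the upper edge of that span. Of these steps the half with a reaction energy of -67.2 kcal/mol or under has its saddle points at a median of 19%, the other half at 22%: in this class the bonds have come less far at the saddle points of the more downhill steps; this step is of the more downhill half. Taken class by class, 87 classes computed alike: the classes' saddle points lie at a median of 27% in the third with the most downhill median reaction energies (-107.9 kcal/mol to -31.5 kcal/mol), 39% in the middle third, 51% in the third at the uphill end (-9.5 kcal/mol to +39.7 kcal/mol); this step's class, at -67.2 kcal/mol, belongs to the first third; for related steps textbooks know this direction, the more downhill the earlier the saddle point, as the Hammond postulate.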